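`[Pd+:6]<-1([CH2:1][CH2:5]c2cc(C(NC[C@H]3CCc4c(C3)sc(N)n4)=O)[nH]c2Br)<-[P:3](CCC[P:2]1(C)C)(C)C`

Start at Pd6: P2, P3 and C1 sit on it, and C5 stands next to C1 on that alkyl arm. C5 carries a pyrrole ring with a bromine and an amide, and the far end of the amide leads through a methylene to a carbocycle fused to an aminothiazole. Here is the step. `[Pd+:6]<-1([CH2:1][CH2:5]c2cc(C(NC[C@H]3CCc4c(C3)sc(N)n4)=O)[nH]c2Br)<-[P:3](CCC[P:2]1(C)C)(C)C>>[PdH+:6]<-1<-2(<-[P:2](C)(CCC[P:3]2(C)C)C)<-[CH2:1]=[CH:5]1c1cc([nH]c1Br)C(=O)NC[C@H]1CCc2c(C1)sc(n2)N` What happens here? What happens here is the loss of a beta hydrogen from a cationic palladium alkyl to the metal. What holds the metal on the other side? In the starting complex Pd6 bears bis(dimethylphosphino)propane. OrbMol v2 (a neural network potential) yielded both geometries and energies. The drawing omits it, but at the start H5 and C5 are already held by Pd6, an agostic contact. By the drawing, Pd6-H5 forms, and C5-H5 breaks; C5 joins Pd6 as part of the bound alkene. At the start C1 stands across Pd6 from P2, at the end the former H5 from P3, and no rearranged form was examined. The complex is a singly charged cation, taken without a counterion. Just this one step of the cycle was computed.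

A forecaster saw the structures, the kind of step and a remark on the starting form, and no number. It reasoned that C5-H5 already leaned into the empty site of a hungry cation and was stretched before the step began, leaving little to do except move H5 onto the metal while C1-C5 took on double-bond character, and it looked for a small barrier. It judged the compact chelate a strong donor that imposed little strain but left the metal somewhat less hungry, and it placed the hydride product level with the start or a little above, since the phosphorus facing the incoming hydride had to pay something. The electron-rich pyrrole on C5 mattered most to it, for that ring could carry the positive charge building at C5 as H5 left, and could then conjugate with the new alkene, with the bromine and the amide only tempering this help. It set the aminothiazole tail aside as a spectator, barring some contact with the cation in the gas phase. At the saddle point it pictured Pd6-H5 almost at a normal hydride distance and C5-H5 clearly broken.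

Now the calculation. OrbMol v2 approximates ωB97M-V/def2-TZVPD, and a small network taught at that level on like steps corrected the electronic energies. Take the energies first. The scale is gas-phase electronic energy, from the starting form, unless said otherwise. The step demands a climb of 4.0 kcal/mol in electronic energy to the saddle point. The barrier belongs to one starting conformer. For the barrier in electronic energy the forecast came to 4.5 kcal/mol, 0.5 kcal/mol too high. Zero-point energy is left out of the electronic energies, while a hydrogen moves in this step. Carry on and you reach a free energy barrier of 2.9 kcal/mol at 298 K and one atmosphere (Grimme's treatment of low modes). The thermal terms were taken from the uncorrected potential. And the balance of the whole step? End minus start is -0.6 kcal/mol in electronic energy, too little to call one the lower. The free energy of the step at 298 K comes to -0.3 kcal/mol.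

What do the atoms do along the way? In the reactant form C5-H5 is 1.19 Å, at the saddle point 1.67 Å. For C5-H5 at the saddle the guess was 1.55 Å, 0.12 Å too short. Pd6-H5 moves from 1.60 Å at the saddle point to 1.57 Å in the product form. On Pd6-H5 in the transition state the forecaster gave 1.61 Å, which is 0.01 Å too long. Pd6-C5 runs from 2.33 Å in the reactant form to 2.28 Å in the transition state. Pd6-C1 passes from 2.04 Å in the reactant form to 2.14 Å at the transition state and to 2.33 Å in the product form. C1-C5 moves from 1.50 Å in the reactant form to 1.41 Å at the saddle point and to 1.37 Å in the product form. Pd6-P3 runs from 2.24 Å in the reactant form to 2.31 Å at the saddle point and to 2.36 Å in the product form. At the transition state Pd6-P2 comes to 2.29 Å; it is 2.35 Å in the reactant form and 2.24 Å in the product form.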